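If I compute the barrier of this step by two kinds of calculation on one set of geometries, how far apart do the two numbers lie, and what do I allow for on the next step of its kind?

Start with what sits at the reacting atoms in the step as drawn, `O[C@@H:3]1[CH2:1][C@H:8](O)[CH2:6]1>>O[CH:3]=[CH2:6].O[CH:8]=[CH2:1]`: C3 and C8 each bear a hydroxyl group and one hydrogen, while C1 and C6 are methylene groups with two hydrogens each. The steps of one class all share one pattern of changing bonds between the same elements; in this step two carbon-carbon bonds break and two carbon-carbon single bonds become double bonds; the members are steps that start from one molecule, taken from two public data sets and computed anew. For the class it counts which bonds change and which of them share an atom, nothing else in the molecule; no member has more than 10 non-hydrogen atoms.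

The single reactant is a cyclobutane diol, a four-membered carbon ring that runs C3, C1, C8, C6 and back to C3. Its two hydroxyl-bearing carbons share no bond, and each is linked to both methylene groups. The drawing marks C3 and C8 as stereocentres. C8-C6 breaks and C1-C3 breaks; these two ring bonds lie opposite each other and share no atom. C8-C1 and C3-C6 each rise to a double bond. What is new is a pair of separate vinyl alcohol molecules: C3 now bears its hydroxyl group, one hydrogen and a double bond to C6, and C8 bears the same with its double bond to C1.

The geometries come from B3LYP-D3(BJ)/def2-SVP; the barriers, electronic energies in the gas phase, count from the minimum at the reactant end of the path. At M06-2X/def2-TZVP this step's barrier is 82.9 kcal/mol, at ωB97M-V/def2-TZVP 83.7 kcal/mol: a move by +0.8 kcal/mol. The 67 steps of its class computed alike show +2.1 kcal/mol in the median for that change, eight of ten between -0.6 kcal/mol and +3.0 kcal/mol: this step lies inside that span. The class's median move, +2.1 kcal/mol, is smaller than the allowance, so it is the allowance that counts; take the barrier at M06-2X/def2-TZVP of a next step computed alike and add the median of its class; the barrier at ωB97M-V/def2-TZVP should lie within 2.7 kcal/mol of that: in the class itself that held for eight of ten or more of the steps. With nothing added this step's barriers at M06-2X/def2-TZVP and at ωB97M-V/def2-TZVP lie 0.8 kcal/mol apart; adding the median gives 85.0 kcal/mol and leaves 1.3 kcal/mol: within the allowance; on this step the median added makes the miss larger, not smaller. This step belongs to the 67 steps counted.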